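Start with what the drawing alone allows. The two partners are `C[S:1]C` and `FC(F)(F)[C:2](=[O:6])[O:3][OH:4]`. S1 carries two methyl groups and nothing else. O4 is the outer oxygen of the peroxy unit: it is bonded to H4 on one side and to O3 on the other. O3 is bonded to the carbonyl carbon C2, which also holds the doubly bonded O6 and a trifluoromethyl group. The products are `C[S:1](C)=[O:4]` and `FC(F)(F)[C:2]([OH:6])=[O:3]`.

Reading the two sides against each other gives the list of changes. S1-O4 forms. O4-O3 breaks. O4-H4 breaks, and H4-O6 forms, so the hydrogen ends on the oxygen that was drawn as the carbonyl oxygen. In the drawing O3-C2 rises to a double bond, and C2-O6 drops to a single bond.

A drawing gives a list and nothing on timing or cost. What has to be known? Where do the atoms stand at the start of the stretch in which the bonds change, and what is the energy there? Where does the transition state lie, and how high is it? Does the hydrogen move while the oxygen is handed over, or at another time?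

Two conventions are needed to read any answer. On the measures of bonding, bond orders are Wiberg bond orders in the IAO basis and charges are IAO charges. On the energies, unless something else is named, an energy here is an electronic energy at B3LYP-D3(BJ)/def2-SVP in the gas phase, and a barrier is counted from the complex of the two partners.

Now the reactant end of the path. The things to look at are the distance from S1 to O4, the state of the peroxide link, and which oxygen holds H4. The calculation gives that at 2% of the stretch of the path in which the bonds change the electronic energy at B3LYP-D3(BJ)/def2-SVP in the gas phase is 7.2 kcal/mol above the complex of the two partners, with S1-O4 at 2.52 Å (bond order 0.13), H4-O6 at 1.89 Å (0.06), O4-H4 at 0.99 Å (0.77), O4-O3 at 1.52 Å (0.84).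

How high is the top? The calculation gives a barrier of 9.2 kcal/mol in electronic energy above the complex of the two partners at B3LYP-D3(BJ)/def2-SVP in the gas phase. A sceptic asks whether one method is enough to trust, and a second one gives a barrier of 15.0 kcal/mol in electronic energy above the complex of the two partners at ωB97M-V/def2-TZVP//B3LYP-D3(BJ)/def2-SVP in the gas phase. As to its place, the transition state lies at 25% of the stretch of the path in which the bonds change.

Beyond the top the same four bonds are to be inspected again, with an eye on H4 above all: to which oxygen does it belong now? According to the calculation, at 49% of the stretch of the path in which the bonds change the electronic energy at B3LYP-D3(BJ)/def2-SVP in the gas phase is 6.6 kcal/mol above the complex of the two partners, with S1-O4 at 1.99 Å (bond order 0.63), H4-O6 at 1.79 Å (0.12), O4-H4 at 1.01 Å (0.74), O4-O3 at 1.98 Å (0.32).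

That leaves the question of sequence between the oxygen transfer and the hydrogen transfer. For the new bond to sulfur, the calculation finds that along the path S1-O4 changes before H4-O6. For the peroxide link, along the path O4-O3 changes before O4-H4. And for the two bonds to the hydrogen itself, along the path H4-O6 and O4-H4 change together.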